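In the reactant `[CH2:4]=[CH:5]/[CH:2]=[CH:8]\[C@H:9](C)c1cccnc1` the saturated carbon C9 carries four different things: a methyl group, a pyridyl ring joined through a ring carbon, the hydrogen H9, and the chain C8, C2, C5, C4. That chain is drawn as a diene, with one double bond between C8 and C2 and a second between C5 and C4, the methylene end. In the product `[CH3:4]/[CH:5]=[CH:2]\[CH:8]=[C:9](\C)c1cccnc1` the hydrogen stands on C4, which has become a methyl group, and C9 is an alkene carbon next to the pyridyl ring. The whole change, with labels, is `C[C@H:9](c1cccnc1)/[CH:8]=[CH:2]\[CH:5]=[CH2:4]>>C/[C:9](c1cccnc1)=[CH:8]/[CH:2]=[CH:5]\[CH3:4]`. Read off the drawings, H9-C9 breaks and H9-C4 forms. C9-C8 rises to a double bond and C2-C5 rises to a double bond. C8-C2 drops to a single bond, and C5-C4 drops to a single bond.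

From these structures alone a forecaster worked out what the path should look like. The forecaster pictured C9, C8, C2, C5, C4 and H9 closing into a ring-like arrangement, and it reasoned that the hydrogen would pass from one end to the other in a single event. The hydrogen was expected to be bonded about equally to both carbons at the top, so the loss of the old bond and the making of the new one should go together. The forecaster argued that such an evenly shared hydrogen bridge should place the transition state in the middle of the bond changes. The forecaster thought that the methyl and pyridyl groups on C9 would weaken the bond to H9, and it expected them to bring the barrier below that of a bare diene.

Two conventions are needed for what the calculation has to say. On bonding, charges are IAO charges and bond orders are Wiberg bond orders in the IAO basis. On energies, unless something else is named, an energy here is an electronic energy at B3LYP-D3(BJ)/def2-SVP in the gas phase, and a barrier is counted from the minimum at the reactant end of the path.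

The thing to watch along the path is the position of H9 between its two carbons. Midway through the bond changes the hydrogen can be located against both ends of the chain: at 50% of the stretch of the path in which the bonds change the electronic energy at B3LYP-D3(BJ)/def2-SVP in the gas phase is 30.6 kcal/mol above the minimum at the reactant end of the path, with H9-C4 at 1.49 Å (bond order 0.40), H9-C9 at 1.40 Å (0.50). Where, relative to this point, is the top of the profile? The transition state lies at 52% of the stretch of the path in which the bonds change. There, at the transition state, H9-C9 and H9-C4 are about equally far along. The question of position is settled in these terms: the blind forecast that the transition state would be central holds: judged by how far the bond changes have come, the transition state is central.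

The next matter is the sequence of the two bonds to hydrogen. The forecast that the two bonds would change together along the path holds: along the path H9-C9 and H9-C4 change together. As to the shape of the path, the forecast that the path would run in one stage holds: along the path the bonds change in one stage.

Beyond the top, the place to look is again H9, now on the side of the methylene end, and the energy that goes with it: at 73% of the stretch of the path in which the bonds change the electronic energy at B3LYP-D3(BJ)/def2-SVP in the gas phase is 21.6 kcal/mol above the minimum at the reactant end of the path, with H9-C4 at 1.15 Å (bond order 0.80), H9-C9 at 1.79 Å (0.13).

What remains is the height of the climb. The path's own profile has a 30.9 kcal/mol barrier in electronic energy above the minimum at the reactant end of the path at B3LYP-D3(BJ)/def2-SVP in the gas phase. A single-point evaluation on the same geometries yields a 35.9 kcal/mol barrier in electronic energy above the minimum at the reactant end of the path at ωB97M-V/def2-TZVP//B3LYP-D3(BJ)/def2-SVP in the gas phase. For the height, the blind forecast of 32.0 kcal/mol for the barrier in electronic energy above the minimum at the reactant end of the path at B3LYP-D3(BJ)/def2-SVP in the gas phase lies 1.1 kcal/mol over the calculated value and counts as a hit.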